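`Fc1ccccc1[C:2]#[N+:6][S-:3].CS[CH:4]=[CH2:8]`

What happens to the barrier of this cycloaddition when the 2-fluorophenyl group on C2 is replaced by a dioxolanyl ring?

Good question, and the drawings take us some of the way. Take the dipole `Fc1ccccc1[C:2]#[N+:6][S-:3]`: C2, N6 and S3 stand in a row, and the 2-fluorophenyl ring is bonded straight to C2. In `[S-:3][N+:6]#[C:2]C1OCCO1` that same atom carries the dioxolanyl ring, joined through the carbon that sits between its two oxygens. The partner in both cases is `[CH2:8]=[CH:4]SC`, with a methylthio group on C4 and a plain methylene end at C8. The bonds that form are C2-C4 and S3-C8, while C2-N6 drops to a double bond and C4-C8 drops to a single bond. The product of the 2-fluorophenyl member, `CS[C@H]1CSN=C1c1ccccc1F`, has a five-membered ring. So the change sits directly on an atom that gains a bond.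

Here is what a forecaster expected from these structures alone. The forecaster reasoned that the aryl ring would stabilise the starting dipole by conjugation. It expected part of that stabilisation to be given up as the dipole bent on the way to the transition state. The forecaster thought that the acetal carbon would offer no such stabilisation and would leave less to lose. It expected the two ring oxygens to lower the empty orbital of the dipole and to sharpen its match with the vinyl sulfide. The forecaster concluded that the dioxolanyl member would have the lower barrier, and it guessed how wide the gap would be.

Unless something else is named, an energy here is an electronic energy at ωB97M-V/def2-TZVP on geometries from B3LYP-D3(BJ)/def2-SVP in the gas phase, and a barrier is counted from the separated molecules. The blind forecast that the 1,3-dioxolan-2-yl member would have the lower barrier holds: the barrier in electronic energy above the separated molecules at ωB97M-V/def2-TZVP//B3LYP-D3(BJ)/def2-SVP in the gas phase for the 1,3-dioxolan-2-yl member, 8.3 kcal/mol, is lower than that for the 2-fluorophenyl member, 10.9 kcal/mol. As for the size of the gap, the blind forecast of 2.0 kcal/mol for the gap by which the 1,3-dioxolan-2-yl member would lie below the other, both barriers taken in electronic energy above the separated molecules at ωB97M-V/def2-TZVP//B3LYP-D3(BJ)/def2-SVP in the gas phase, came out 0.6 kcal/mol too small, which counts as a hit. The barrier in electronic energy above the separated molecules at ωB97M-V/def2-TZVP//B3LYP-D3(BJ)/def2-SVP in the gas phase of the 1,3-dioxolan-2-yl member lies 2.6 kcal/mol below that of the 2-fluorophenyl member. For a second view of the same two transition states, the barrier in electronic energy above the separated molecules at B3LYP-D3(BJ)/def2-SVP in the gas phase for the 2-fluorophenyl member, 6.1 kcal/mol, is higher than that for the 1,3-dioxolan-2-yl member, 2.9 kcal/mol.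

Now look inside each transition state. For what comes next, by bond order is meant the Wiberg bond order in the IAO basis, by charge the IAO charge, at B3LYP-D3(BJ)/def2-SVP. The group stands on C2. The next bond to ask about is C2-C4. C2-C4 at the transition state of the 2-fluorophenyl member, 2.27 Å, is longer than that bond at the transition state of the 1,3-dioxolan-2-yl member, 2.18 Å. At the other end of the dipole, the bond to ask about is S3-C8, and S3-C8 at the transition state of the 1,3-dioxolan-2-yl member, 2.76 Å, is longer than that bond at the transition state of the 2-fluorophenyl member, 2.63 Å. For the 2-fluorophenyl member taken alone, S3-C8 and C2-C4 are about equally far along at the transition state of the 2-fluorophenyl member. Seen along the whole path, the transition state is early in both members. The step ends at the ring product, where the reaction energy in electronic energy between the separate, relaxed molecules of the two sides at ωB97M-V/def2-TZVP//B3LYP-D3(BJ)/def2-SVP in the gas phase for the 2-fluorophenyl member, -51.3 kcal/mol, is higher than that for the 1,3-dioxolan-2-yl member, -53.7 kcal/mol.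

Turn now to the charges, atom by atom. On C2, the atom that carries the group, the charge on C2 at the transition state of the 1,3-dioxolan-2-yl member, 0.07 e, is more negative than that at the transition state of the 2-fluorophenyl member, 0.11 e. Across the forming bond, on C4, the charge on C4 at the transition state of the 2-fluorophenyl member, -0.28 e, and that at the transition state of the 1,3-dioxolan-2-yl member, -0.26 e, are about the same. At the other end of the dipole, on S3, the charge on S3 at the transition state of the 1,3-dioxolan-2-yl member, 0.00 e, is more negative than that at the transition state of the 2-fluorophenyl member, 0.06 e.

Does the charge on S3 at the transition state go along with the barrier in this pair?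

In this pair the lower barrier in electronic energy above the separated molecules at ωB97M-V/def2-TZVP//B3LYP-D3(BJ)/def2-SVP in the gas phase goes with the more negative charge on S3 at the transition state.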